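Notes to self on the lactone step: `COc1ccccc1[C:7]1=[CH:8][C@@H:1](C)[O:5][C:3](=O)[CH2:2]1>>COc1ccccc1[C:7](/[CH:8]=[CH:1]/C)=[CH2:2].O=[C:3]=[O:5]`.

The forecaster thought of a single transition state in which both ring bonds would be stretched but not yet gone. The step drawn here, read from left to right, is a retro-hetero-Diels-Alder loss of carbon dioxide from a 3,6-dihydro-2-pyranone to a diene.

Reading the drawing before anything else. The lactone ring of the reactant has six atoms. C1 carries the methyl group, C7 carries the ortho-methoxyphenyl group, and C3 is the carbonyl carbon. C1-O5 and C2-C3 break, and C3 leaves with O5 and the carbonyl oxygen as carbon dioxide. C7-C8 drops to a single bond, while C2-C7, C8-C1 and O5-C3 rise to double bonds. What stays behind is a diene chain running C2, C7, C8, C1, with the aryl group still on C7 and the methyl group still on C1.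

The forecaster judged C1-O5 to be the more polar of the two breaking bonds. It reasoned that the methyl group on C1 could stabilise positive character building at that carbon. It also thought that O5 would pass easily into the departing carbon dioxide. The forecaster concluded that C1-O5 would have moved further along its own coordinate and would be the shorter of the two stretched bonds. C2-C3 should lag somewhat, and it should be the longer one at the transition state.

For the height, the forecaster expected the aryl group on C7 to conjugate with the emerging diene and ease the barrier. The methyl group on C1 should help in the same direction. The forecaster argued that breaking two sigma bonds and partly losing the stabilisation of the ester would still be costly. For the position, it assumed a step close to thermoneutral with both bonds partway gone. The forecaster concluded that the transition state would be central.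

Now the calculation, and how high the climb is. The level is M06-2X/def2-TZVP//B3LYP-D3(BJ)/def2-SVP in the gas phase and the energies are given in electronic energy with zero-point energy, unless something else is named; a barrier is counted from the reactant at its lowest located minimum. The barrier in electronic energy with zero-point energy above the reactant at its lowest located minimum in the gas phase, always with the saddle point and the minima on both sides as optimised at B3LYP-D3(BJ)/def2-SVP, comes to 29.8 kcal/mol at B3LYP-D3(BJ)/def2-SVP, 29.8 kcal/mol at B3LYP/6-31G(d), 27.1 kcal/mol at B3LYP-D3(BJ)/def2-TZVP, 39.7 kcal/mol at M06-2X/6-31G(d) and 37.6 kcal/mol at M06-2X/def2-TZVP. The blind forecast of 36.0 kcal/mol for the barrier in electronic energy with zero-point energy above the reactant at its lowest located minimum at M06-2X/def2-TZVP//B3LYP-D3(BJ)/def2-SVP in the gas phase lies 1.6 kcal/mol under the calculated value and counts as a hit.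

Next, the geometry of the two breaking bonds. The carbon-carbon bond goes from a C2-C3 distance of 1.52 Å at the reactant end of the path to a C2-C3 distance of 1.68 Å at the transition state. The forecast of 2.25 Å for C2-C3 is 0.57 Å longer than the calculated value.

The carbon-oxygen bond goes from a C1-O5 distance of 1.45 Å at the reactant end of the path to a C1-O5 distance of 2.27 Å at the transition state. The forecast of 2.10 Å for C1-O5 is 0.17 Å shorter than the calculated value.

Lengths alone leave the electrons out, so bond orders come next. By bond order is meant the Wiberg bond order in the IAO basis, by charge the IAO charge, at B3LYP-D3(BJ)/def2-SVP. The optimised saddle point has a bond order of 0.72 for C2-C3 at the transition state and a bond order of 0.23 for C1-O5. Around the ring, the values run a bond order of 1.18 for C2-C7, a bond order of 1.47 for C8-C1 and a bond order of 1.48 for O5-C3. The bond drawn double in the reactant comes out with a bond order of 1.39 for C7-C8.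

How far has each breaking bond come? C2-C3 has made 26% of its change in bond order, and C1-O5 has made 74% of its change in bond order. On average the two breaking bonds stand at 50% of their change in bond order. The calculation adds a synchronicity of 0.51 at the transition state. The path has a single stage, and along the path C1-O5 changes before C2-C3.

As to the look of the saddle point, the blind forecast that the transition state would be central holds: this is a central transition state.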